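Look at the step as drawn, and at what sits on the reacting atoms: `Br[c:4]1o[cH:1][cH:6][cH:3]1.FC(F)[CH:9]=[O:7]>>FC(F)[C@@H:9]1[C@@H:1]2O[C@@:4](Br)([CH:3]=[CH:6]2)[O:7]1`. In the five-membered ring on the left, bromine sits on C4 and a hydrogen on C1, and the ring oxygen stands between these two carbons. C3 is the neighbour of C4, and C6 the neighbour of C1. In the other molecule, C9 carries a hydrogen and the difluoromethyl group, and O7 is double-bonded to C9.

Which bonds must change? C1-C9 forms and C4-O7 forms. C9-O7 drops to a single bond, as do C1-C6 and C3-C4, and C6-C3 rises to a double bond. Bromine stays on C4 in the product.

The step drawn here, read from left to right, is a hetero-Diels-Alder reaction of a diene with a heterodienophile.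

The saddle point and the minima on both sides were optimised at B3LYP-D3(BJ)/def2-SVP. At the saddle point the reacting atoms form a ring of six atoms, and the shape is exo, with difluoromethyl as the reference group. What is open? How high is the barrier, and how far does the number differ from level to level?

The level is B3LYP-D3(BJ)/def2-SVP in the gas phase, the energies are given in electronic energy and a barrier is counted from the separated molecules, unless something else is named. Your reference is a barrier that comes to 15.5 kcal/mol above the separated molecules, in electronic energy at B3LYP-D3(BJ)/def2-SVP in the gas phase. Beside it stands a reaction energy of -2.2 kcal/mol between the separate, relaxed molecules of the two sides, in electronic energy at B3LYP-D3(BJ)/def2-SVP in the gas phase.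

Now take the same structures to other levels, each as a single point. Begin with B3LYP/6-31G(d). There you read a barrier that comes to 20.5 kcal/mol above the separated molecules, in electronic energy at B3LYP/6-31G(d)//B3LYP-D3(BJ)/def2-SVP in the gas phase, and with it a reaction energy of 1.7 kcal/mol between the separate, relaxed molecules of the two sides, in electronic energy at B3LYP/6-31G(d)//B3LYP-D3(BJ)/def2-SVP in the gas phase. What is the shift? Set against B3LYP-D3(BJ)/def2-SVP, B3LYP/6-31G(d)//B3LYP-D3(BJ)/def2-SVP raises the barrier, counted from the separated molecules, by 5.0 kcal/mol; both barriers are in electronic energy in the gas phase.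

The next level, ωB97X-D/def2-SVP, keeps the basis set of the geometry's own level. Here you find a barrier that comes to 17.7 kcal/mol above the separated molecules, in electronic energy at ωB97X-D/def2-SVP//B3LYP-D3(BJ)/def2-SVP in the gas phase, along with a reaction energy of -5.9 kcal/mol between the separate, relaxed molecules of the two sides, in electronic energy at ωB97X-D/def2-SVP//B3LYP-D3(BJ)/def2-SVP in the gas phase. And the shift? Set against B3LYP-D3(BJ)/def2-SVP, ωB97X-D/def2-SVP//B3LYP-D3(BJ)/def2-SVP raises the barrier, counted from the separated molecules, by 2.2 kcal/mol; both barriers are in electronic energy in the gas phase.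

Now change the basis set as well, to ωB97X-D/def2-TZVP. The calculation arrives at a barrier that comes to 20.9 kcal/mol above the separated molecules, in electronic energy at ωB97X-D/def2-TZVP//B3LYP-D3(BJ)/def2-SVP in the gas phase, and at a reaction energy of -1.8 kcal/mol between the separate, relaxed molecules of the two sides, in electronic energy at ωB97X-D/def2-TZVP//B3LYP-D3(BJ)/def2-SVP in the gas phase. How does that stand against your reference? Set against B3LYP-D3(BJ)/def2-SVP, ωB97X-D/def2-TZVP//B3LYP-D3(BJ)/def2-SVP raises the barrier, counted from the separated molecules, by 5.4 kcal/mol; both barriers are in electronic energy in the gas phase.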